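Which bonds have to be made and which broken, and between which labelled atoms, in `C=C/[CH:2]=[N+:3](/C)[CH2-:5].C[C:7]#[CH:9]>>C=C[C@@H:2]1[N:3](C)[CH2:5][CH:9]=[C:7]1C`?

The step drawn here, read from left to right, is a 1,3-dipolar cycloaddition of an azomethine ylide to an alkyne.

What are the two molecules on the left? The azomethine ylide `C=C/[CH:2]=[N+:3](\[CH2-:5])C` is an open chain of C2, N3 and C5. C2 carries a hydrogen and a vinyl group and is double-bonded to N3, N3 carries a methyl group and the positive charge, and C5 is a methylene end with the negative charge. The alkyne `[CH:9]#[C:7]C` is propyne, with a methyl group on C7 and a hydrogen on C9.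

What changes between the atoms? C2-C7 and C5-C9 are the new bonds. C2-N3 drops to a single bond, and C7-C9 goes from triple to double. No pair of bonded atoms comes apart.

What stands on the right? The product `C=C[C@H:2]1[C:7](C)=[CH:9][CH2:5][N:3]1C` is a neutral five-membered ring with N3 as its amine nitrogen. C2 is a stereocentre, and its vinyl group and the methyl group on C7 stand on neighbouring ring atoms.

The geometries come from B3LYP-D3(BJ)/def2-SVP and stay the same at both levels; the comparison is of electronic energies in the gas phase; each reaction energy is taken between the separate, relaxed molecules of the two sides.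

This step's reaction energy reads -76.6 kcal/mol at B3LYP-D3(BJ)/def2-SVP and -69.4 kcal/mol at B3LYP-D3(BJ)/def2-TZVP: the reaction energy shifts by +7.2 kcal/mol.

Among the 482 steps counted for this class, shifts run from +5.8 kcal/mol to +8.2 kcal/mol in eight cases of ten, with a median of +7.2 kcal/mol; this step, one of those counted, lies inside that span.

On a further step of the class, add 7.2 kcal/mol to its reaction energy at B3LYP-D3(BJ)/def2-SVP to estimate the one at B3LYP-D3(BJ)/def2-TZVP; 1.4 kcal/mol is the margin, that span's farthest reach from its median; what the margin covers is the shift's spread among the counted steps, not the error of either level.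

Worked on this step, -76.6 kcal/mol plus 7.2 kcal/mol makes -69.4 kcal/mol: the value at B3LYP-D3(BJ)/def2-TZVP, to the tenth. This step's reaction energy is better taken from ωB97M-V/def2-TZVP, which on the same geometries gives -81.4 kcal/mol.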